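I start with the drawing: `C[S@:7]([CH2:1][C:9](C(F)F)=[CH2:5])=[O:4]>>C[S:7][O:4][CH2:5][C:9](C(F)F)=[CH2:1]`. S7 carries a methyl group and the oxygen O4. C1 is the methylene that joins S7 to C9. C9 carries the difluoromethyl group and a double bond to the methylene end C5. That is the whole cast.

Now I list what must change. C5-O4 forms. C1-S7 breaks. C9-C1 rises to a double bond, and C5-C9 drops to a single bond. S7-O4 drops to a single bond, with O4 now sitting between S7 and C5.

The step drawn here, read from left to right, is a [2,3]-sigmatropic rearrangement of an allylic sulfoxide or selenoxide (the Mislow-Evans type).

Before any number, I ask what the structures should lead to. The forecaster reasoned that the difluoromethyl group on C9 would pull electron density from the allyl unit. The forecaster reasoned that this would disfavour positive character on the allyl fragment as C1-S7 stretched. The forecaster expected the barrier to sit toward the top of the range for a plain allylic sulfoxide. The forecaster pictured carbon-sulfur bonds as long and soft. The forecaster expected C1-S7 to be well stretched at the saddle. The forecaster expected C5-O4 to be still quite long there. The forecaster reasoned, mistakenly, that a carbon-sulfur bond would lose bond order faster per unit of stretch than a carbon-oxygen bond would gain it; the order of the longer, softer bond tends, if anything, to change more slowly with length. The forecaster concluded that C1-S7 should be further along in bond order than C5-O4.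

Now I go to the saddle point. The reacting atoms form a ring of five atoms there. The optimised structure has C5-O4 at 2.02 Å and C1-S7 at 2.46 Å at the transition state.

The forecast of 2.05 Å for C5-O4 came out 0.03 Å too long, which counts as a hit.

The forecast of 2.30 Å for C1-S7 came out 0.16 Å too short.

I need the two anchors as well. The path has C1-S7 measuring 1.88 Å at the reactant end of the path and C5-O4 measuring 1.43 Å at the product end of the path.

How far has each bond come? Bond orders are Wiberg bond orders in the IAO basis and charges are IAO charges, at B3LYP-D3(BJ)/def2-SVP. C5-O4 stands at 39% of its change in bond order at the transition state. C1-S7 stands at 54% of its change in bond order. The blind forecast that C1-S7 would be further along than C5-O4 at the transition state has the numbers leaning in its favour: they put C1-S7 ahead, though not by enough on every measure for a firm call.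

I turn to the allyl carbons. The saddle point has C9-C1 with a bond order of 1.43 at the transition state and C5-C9 with a bond order of 1.42. The link between sulfur and oxygen comes next, with S7-O4 with a bond order of 1.16.

What about the charges on that link? I read S7 with a charge of 1.04 e at the reactant end of the path, then S7 with a charge of 0.67 e at the transition state. Beside it stands O4 with a charge of -0.87 e at the reactant end of the path, then O4 with a charge of -0.68 e at the transition state.

Where does the saddle lie between the two ends? The transition state is central, and the two forming and breaking bonds have made 47% of their change in bond order on average at the transition state. The path has a single stage.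

Now the height. Unless something else is named, barriers are counted from the minimum at the reactant end of the path and given in free energy (low modes after Grimme, 1 M), in the gas phase, at ωB97X-D/def2-TZVP//B3LYP-D3(BJ)/def2-SVP. For the climb, the calculation gives a 27.2 kcal/mol barrier at ωB97X-D/def2-TZVP//B3LYP-D3(BJ)/def2-SVP in the gas phase, in free energy (low modes after Grimme, 1 M), above the minimum at the reactant end of the path.

The blind forecast of 23.0 kcal/mol for the barrier in free energy (low modes after Grimme, 1 M) above the minimum at the reactant end of the path at ωB97X-D/def2-TZVP//B3LYP-D3(BJ)/def2-SVP in the gas phase came out 4.2 kcal/mol too low.

Where does the step end? I close the path with a reaction energy of 3.9 kcal/mol at ωB97X-D/def2-TZVP//B3LYP-D3(BJ)/def2-SVP in the gas phase, in free energy (low modes after Grimme, 1 M), between the minima at the two ends of the path.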